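`O=[C:8]=[C:5](Cl)Cl.CC[C:2]#[C:9]C(F)F`

Start with what sits on the four atoms that react. In the ketene, C5 carries two chlorines, and its neighbour C8 carries the oxygen. In the alkyne, C2 bears an ethyl group and C9 bears a difluoromethyl group. The reaction as drawn is `O=[C:8]=[C:5](Cl)Cl.CC[C:2]#[C:9]C(F)F>>CC[C:2]1=[C:9](C(F)F)[C:8](=O)[C:5]1(Cl)Cl`. The step drawn here, read from left to right, is a [2+2] cycloaddition of a ketene with an alkyne to a cyclobutenone.

Reading the drawing atom by atom, C5-C2 is a new bond and C8-C9 is a new bond. C5-C8 drops to a single bond. The triple bond C9-C2 ends up as the double bond of the product. The oxygen stays on C8 and both chlorines stay on C5, so the product is a ring of four carbons with a carbonyl group next to a carbon holding two chlorines.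

As someone who makes molecules, I meet a barrier in a paper as one number, and that number belongs to a level of theory. How high is the barrier on the way to this ring? How far does the number differ from level to level when the structures stay as they are? And what does the reaction energy come to at each level?

In the calculation, the saddle point and the minima on both sides were optimised at B3LYP-D3(BJ)/def2-SVP, and each other level is a single point on those geometries. The setting, unless another is named: electronic energy, B3LYP-D3(BJ)/def2-SVP, the gas phase, with a barrier measured from the complex of the two partners.

Three other levels stand beside the geometry's own, and the shifts come ahead of the barriers. The level with the same basis set as the geometry's level comes up next: set against B3LYP-D3(BJ)/def2-SVP, B3LYP/def2-SVP//B3LYP-D3(BJ)/def2-SVP raises the barrier, counted from the complex of the two partners, by 1.4 kcal/mol; both barriers are in electronic energy in the gas phase. Staying with that functional and taking a different basis set gives the second case: set against B3LYP-D3(BJ)/def2-SVP, B3LYP/6-31G(d)//B3LYP-D3(BJ)/def2-SVP lowers the barrier, counted from the complex of the two partners, by 1.3 kcal/mol (this shift includes the effect of dropping the dispersion correction); both barriers are in electronic energy in the gas phase. The third level brings another functional and another basis set at once: set against B3LYP-D3(BJ)/def2-SVP, M06-2X/def2-TZVP//B3LYP-D3(BJ)/def2-SVP raises the barrier, counted from the complex of the two partners, by 2.7 kcal/mol; both barriers are in electronic energy in the gas phase.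

Now the barriers themselves, in the same order. The starting point is a barrier that comes to 15.3 kcal/mol in electronic energy above the complex of the two partners at B3LYP-D3(BJ)/def2-SVP in the gas phase. Next in line stands a barrier that comes to 16.7 kcal/mol in electronic energy above the complex of the two partners at B3LYP/def2-SVP//B3LYP-D3(BJ)/def2-SVP in the gas phase. Then comes a barrier that comes to 14.0 kcal/mol in electronic energy above the complex of the two partners at B3LYP/6-31G(d)//B3LYP-D3(BJ)/def2-SVP in the gas phase. The row closes with a barrier that comes to 18.0 kcal/mol in electronic energy above the complex of the two partners at M06-2X/def2-TZVP//B3LYP-D3(BJ)/def2-SVP in the gas phase.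

Now the other end of the path, the cyclobutenone `CCC1=C(C(F)F)C(=O)C1(Cl)Cl`. The geometry's own level comes with a reaction energy that comes to -52.9 kcal/mol in electronic energy between the minima at the two ends of the path at B3LYP-D3(BJ)/def2-SVP in the gas phase. Next in line stands a reaction energy that comes to -51.6 kcal/mol in electronic energy between the minima at the two ends of the path at B3LYP/def2-SVP//B3LYP-D3(BJ)/def2-SVP in the gas phase. Then comes a reaction energy that comes to -54.1 kcal/mol in electronic energy between the minima at the two ends of the path at B3LYP/6-31G(d)//B3LYP-D3(BJ)/def2-SVP in the gas phase. The row closes with a reaction energy that comes to -48.4 kcal/mol in electronic energy between the minima at the two ends of the path at M06-2X/def2-TZVP//B3LYP-D3(BJ)/def2-SVP in the gas phase.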